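Which alkyne carbon ends up bonded to sulfur when chloroacetylene adds to this aryl nitrile sulfide?

Let us begin with nothing but the drawings. In `CCc1cccc([C:4]#[N+:8][S-:1])c1` the carbon C4 carries the ethylphenyl ring and is joined by a triple bond to N8, which bears the plus charge. N8 in turn holds S1, which bears the minus charge and stands at the end of the chain. The two ends of this three-atom chain are C4 and S1. In `Cl[C:3]#[CH:2]` the triple bond joins C3, which carries the chlorine, to C2, which carries the hydrogen. The product on either side holds a five-membered ring. Notice what the drawings leave open: each end of the chain can take either alkyne carbon.

That gives you two pairings to keep apart. One of them is `CCc1cccc([C:4]#[N+:8][S-:1])c1.Cl[C:3]#[CH:2]>>CCc1cccc(-[c:4]2[n:8][s:1][c:3](Cl)[cH:2]2)c1`. Here C4-C2 forms and S1-C3 forms, and the chlorine stands beside sulfur in `CCc1cccc(-c2cc(Cl)sn2)c1`. We call this the substituted carbon at sulfur path. The other pairing is `CCc1cccc([C:4]#[N+:8][S-:1])c1.Cl[C:3]#[CH:2]>>CCc1cccc(-[c:4]2[n:8][s:1][cH:2][c:3]2Cl)c1`. Here C4-C3 forms and S1-C2 forms, and the chlorine stands beside the carbon that carries the aryl ring in `CCc1cccc(-c2nscc2Cl)c1`. We call this the substituted carbon at carbon path.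

Can one pick between them from the structures alone? Here is one attempt. The forecaster reasoned that the highest occupied orbital of the chain would be concentrated on S1. It reasoned that chlorine would polarize the alkyne and build up the empty orbital on C3. The forecaster thought that S1 would reach for C3 and that C4 would reach for C2. The forecaster argued that the other pairing would bring the chlorine and the aryl ring into close quarters at the forming C4-C3 bond. The forecaster expected that the substituted carbon at sulfur path would have the lower barrier.

Now the barriers. Energies are given in electronic energy at ωB97M-V/def2-TZVP//B3LYP-D3(BJ)/def2-SVP in the gas phase, unless something else is named, and a barrier is counted from the separated molecules. The blind forecast that the substituted carbon at sulfur path would have the lower barrier does not hold: the barrier in electronic energy above the separated molecules at ωB97M-V/def2-TZVP//B3LYP-D3(BJ)/def2-SVP in the gas phase on the substituted carbon at sulfur path, 12.3 kcal/mol, and that on the substituted carbon at carbon path, 12.1 kcal/mol, are about the same.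

Next, what do the two transition states look like? Start with the forming bonds on the substituted carbon at sulfur path. The optimised structure has 2.32 Å for C4-C2 and 2.75 Å for S1-C3 at the transition state of the substituted carbon at sulfur path. One convention for what comes next: bond orders are Wiberg bond orders in the IAO basis, at B3LYP-D3(BJ)/def2-SVP. In the computed structure, C4-C2 has made 18% of its change in bond order at the transition state of the substituted carbon at sulfur path, and S1-C3 has made 18% of its change in bond order. Compare the two forming bonds on this path: C4-C2 and S1-C3 are about equally far along at the transition state of the substituted carbon at sulfur path.

Now do the same for the other pairing. Its saddle point has 2.38 Å for C4-C3 and 2.66 Å for S1-C2 at the transition state of the substituted carbon at carbon path. Here C4-C3 has made 17% of its change in bond order, and S1-C2 has made 21% of its change in bond order. Put the two forming bonds of this path side by side: at the transition state of the substituted carbon at carbon path, S1-C2 and C4-C3 are about equally far along.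

And where do the saddle points stand along the whole road from the separated molecules to the ring? The transition state is early in both paths.

Let us return to your question and look at the gap itself. The barrier in electronic energy above the separated molecules at ωB97M-V/def2-TZVP//B3LYP-D3(BJ)/def2-SVP in the gas phase of the substituted carbon at carbon path and that of the substituted carbon at sulfur path lie 0.2 kcal/mol apart, which counts as about the same. The substituted carbon at carbon path and the substituted carbon at sulfur path lie too close to name a winner.

What about the two rings at the far end of the road? For these, the reaction energy in electronic energy between the separate, relaxed molecules of the two sides at ωB97M-V/def2-TZVP//B3LYP-D3(BJ)/def2-SVP in the gas phase on the substituted carbon at sulfur path, -90.1 kcal/mol, and that on the substituted carbon at carbon path, -90.0 kcal/mol, are about the same.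

As a last look at the two saddle points, the barrier in electronic energy above the separated molecules at B3LYP-D3(BJ)/def2-SVP in the gas phase on the substituted carbon at sulfur path, 8.5 kcal/mol, and that on the substituted carbon at carbon path, 8.0 kcal/mol, are about the same.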